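Draw this on the board with me, and you will find a fork in it. Two molecules meet: `C[N:3]=[N+:5]=[N-:2]` and `Clc1cccc([C:8]#[CH:4])c1`. The azide is a chain of three nitrogens with a methyl group on N3, N5 in the middle with a positive formal charge, and N2 at the free end with a negative one. The alkyne has a triple bond between C4, which carries a hydrogen, and C8, which carries the benzene ring with its chlorine.

What can these two do? Each end of the nitrogen chain has to bond to one alkyne carbon, and a five-membered ring closes. How many ways are there to pair the atoms? Two, and the starting structures are the same for both.

The substituted carbon at terminal nitrogen path is drawn like this: `C[N:3]=[N+:5]=[N-:2].Clc1cccc([C:8]#[CH:4])c1>>C[n:3]1[n:5][n:2][c:8](-c2cccc(Cl)c2)[cH:4]1`. Here N3-C4 forms and N2-C8 forms. In its product, C4 stands between N3 and C8.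

The substituted carbon at substituted nitrogen path pairs the atoms the other way: `C[N:3]=[N+:5]=[N-:2].Clc1cccc([C:8]#[CH:4])c1>>C[n:3]1[n:5][n:2][cH:4][c:8]1-c1cccc(Cl)c1`. Here N3-C8 forms and N2-C4 forms. In its product, N3 and C8 are bonded directly.

You can read all of that off the drawings. The rest you cannot, so let us turn to the calculation. The bond orders are of Wiberg's kind, in the IAO basis, at B3LYP-D3(BJ)/def2-SVP. Keep two questions in mind. Do the two new bonds of a path build up evenly at the transition state, or does one run in front? And which pairing comes with the lower barrier?

Follow the substituted carbon at terminal nitrogen path to its saddle point, where the reacting atoms form a ring of five atoms. How far has each new bond come? N3-C4 stands at 23% of its change in bond order at the transition state of the substituted carbon at terminal nitrogen path, and N2-C8 stands at 20% of its change in bond order. Is one of them in front? N3-C4 and N2-C8 are about equally far along at the transition state of the substituted carbon at terminal nitrogen path.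

Now take the substituted carbon at substituted nitrogen path, again with a ring of five reacting atoms at its saddle point. N3-C8 stands at 20% of its change in bond order at the transition state of the substituted carbon at substituted nitrogen path, and N2-C4 stands at 24% of its change in bond order. And this pair of bonds? At the transition state of the substituted carbon at substituted nitrogen path, N2-C4 and N3-C8 are about equally far along.

That brings us to the energies. Unless something else is named, an energy here is an electronic energy at ωB97M-V/def2-TZVP on geometries from B3LYP-D3(BJ)/def2-SVP in the gas phase and a barrier is counted from the separated molecules. How high does each path stand in the calculation? From the substituted carbon at terminal nitrogen path to the substituted carbon at substituted nitrogen path the barrier in electronic energy above the separated molecules at ωB97M-V/def2-TZVP//B3LYP-D3(BJ)/def2-SVP in the gas phase goes down by 1.4 kcal/mol, from 20.1 kcal/mol to 18.7 kcal/mol. What is the verdict between the two? The substituted carbon at substituted nitrogen path is favoured over the substituted carbon at terminal nitrogen path, of the paths computed.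

What sets the two transition states apart? Begin with where they stand along the path. The transition state is early in both paths. Next, look at the two forming bonds on each path. The two paths are about the same in the mean share of their change in bond order that the two forming bonds have made and the synchronicity, all at the transition state.

The two products differ as well, as you saw in the drawings. How do their reaction energies compare? The reaction energy in electronic energy between the separate, relaxed molecules of the two sides at ωB97M-V/def2-TZVP//B3LYP-D3(BJ)/def2-SVP in the gas phase on the substituted carbon at substituted nitrogen path, -74.5 kcal/mol, is higher than that on the substituted carbon at terminal nitrogen path, -76.5 kcal/mol.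

Last, set the two barriers side by side once more. The barrier in electronic energy above the separated molecules at B3LYP-D3(BJ)/def2-SVP in the gas phase on the substituted carbon at terminal nitrogen path, 14.7 kcal/mol, is higher than that on the substituted carbon at substituted nitrogen path, 13.0 kcal/mol.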